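Notes to self on the carbene step. Start at the reactant end of the path, before any bond has started to change: there is one molecule here, `CC(C)O[CH2:1][C:5][Cl:2]`, and the reaction as drawn is `CC(C)O[CH2:1][C:5][Cl:2]>>CC(C)O/[CH:1]=[CH:5]/[Cl:2]`. The step drawn here, read from left to right, is a 1,2-shift of hydrogen in a singlet carbene.

Go through the left side atom by atom. An isopropyl group sits on an oxygen, and that oxygen is bonded to C1. C1 is a saturated carbon with four neighbours: the oxygen, C5 and two hydrogens. One of those hydrogens, the one that moves, is called H1 here. C5 is the carbene carbon. As drawn it has two neighbours, C1 and Cl2, and it bears no hydrogen. So the carbon that gives up the hydrogen bears the oxygen, and the carbon that receives it bears the chlorine. C1 and C5 are bonded directly to each other, and H1 moves between these two atoms.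

Now the bonds. H1-C5 forms, and this gives the carbene carbon its hydrogen. H1-C1 breaks, so C1 gives up one of its two hydrogens and keeps the other. That makes one bond formed and one broken, both to H1. C1-C5 rises to a double bond.

Next, the right side, `CC(C)O/[CH:1]=[CH:5]/[Cl:2]`. The two carbons are now joined by a double bond. C1 bears the oxygen and the hydrogen it kept. C5 bears Cl2 and the former H1. Counting neighbours, C1 goes from four to three and C5 goes from two to three, so each carbon of the double bond ends up with one hydrogen and one atom that is neither carbon nor hydrogen.

The groups around the reacting atoms stay put. The oxygen stays on C1, with the isopropyl group still on its far side, one atom removed from C1. The central carbon of that group bears two methyl groups and one hydrogen, and nothing in that group takes part in the drawn change. The chlorine stays on C5. No atom enters or leaves, and the left and right sides are isomers of one another.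

At B3LYP-D3(BJ)/def2-SVP in the gas phase: electronic energies, counted from the minimum at the reactant end of the path; a bond's progress is the share made of its change in Wiberg bond order between the path's two ends. 4.2 kcal/mol is the barrier, -64.5 kcal/mol the reaction energy. The saddle point in numbers: H1-C5 1.49 Å (bond order 0.32) and H1-C1 1.23 Å (bond order 0.58). On the mean the two forming and breaking bonds have come 33% of their way at the saddle point; the 74 steps of its class computed alike show a median of 48%, eight of ten between 38% and 52%: this step lies under the lower end of that span. Cut in two at their median reaction energy, -53.6 kcal/mol, these steps part so: the more downhill half has its saddle points at a median of 44%, the other half at 51%: in this class the bonds have come less far at the saddle points of the more downhill steps; this step is of the more downhill half. Its class beside two others computed alike, in the order of their median reaction energies; each gives that median and the median of how far the bonds have come at the saddle points: this step's own class, 74 steps: -53.6 kcal/mol, 48%; 32 steps of the kind a cycloreversion of a primary ozonide to a carbonyl oxide and a carbonyl compound: -10.1 kcal/mol, 54%; 528 steps of the kind a [1,5]-sigmatropic hydrogen shift: -3.2 kcal/mol, 49%. A next step of this step's class has 10 points to allow for around the class's median: eight of ten or more of its steps keep within that; less far the more downhill that next step is.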